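`COc1ccccc1[C:1]1=[CH:9][O:5][C:3]1(C)C`

What does trading one group on C1 for another do to the barrier for opening this ring?

One reaction carries a 2-methoxyphenyl group: `COc1ccccc1[C:1]1=[CH:9][O:5][C:3]1(C)C>>COc1ccccc1[C:1]([CH:9]=[O:5])=[C:3](C)C`. The other carries a trifluoroacetyl group on the same atom: `C[C:3]1(C)[O:5][CH:9]=[C:1]1C(=O)C(F)(F)F>>C[C:3](C)=[C:1](C(=O)C(F)(F)F)[CH:9]=[O:5]`. Each reactant holds a four-membered ring with one oxygen in it.

Before any energy, read the drawings. In each reaction O5-C3 breaks and the ring opens. C1-C3 rises to a double bond, O5-C9 rises to a double bond, and C9-C1 drops to a single bond. The varied group stays on C1. That atom keeps all its neighbours as drawn, and it is bonded to C3, one end of the bond that breaks. The change therefore sits next to the breaking bond, and nothing else in the two molecules differs.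

Three things have to be known about this pair. How large is the effect on the barrier? Does the breaking bond stand at another point at the transition state? Where does each step end?

Energies need a convention: the level is ωB97M-V/def2-TZVP//B3LYP-D3(BJ)/def2-SVP in the gas phase and the energies are given in electronic energy, unless something else is named; a barrier is counted from the reactant at its lowest located minimum. Between the two members, going from the trifluoroacetyl member to the 2-methoxyphenyl member raises the barrier in electronic energy above the reactant at its lowest located minimum at ωB97M-V/def2-TZVP//B3LYP-D3(BJ)/def2-SVP in the gas phase by 6.0 kcal/mol, from 22.4 kcal/mol to 28.4 kcal/mol.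

A barrier is one number, and the saddle point itself has to be inspected as well. For that inspection, the bond orders are of Wiberg's kind, in the IAO basis, at B3LYP-D3(BJ)/def2-SVP. The bond to ask about is O5-C3, the one that breaks beside the changed group. How far has it gone in each member? The share of its change in bond order that O5-C3 has made at the transition state of the trifluoroacetyl member, 64%, and that at the transition state of the 2-methoxyphenyl member, 61%, are about the same. Placed on the path, the transition state is late in both members.

The end of the path needs checking too. Counted from each reactant, where does the product lie? The reaction energy in electronic energy between the reactant and the product, each at its lowest located minimum at ωB97M-V/def2-TZVP//B3LYP-D3(BJ)/def2-SVP in the gas phase for the trifluoroacetyl member, -10.4 kcal/mol, is higher than that for the 2-methoxyphenyl member, -15.8 kcal/mol.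

One more thing has to be known: does the effect on the barrier hang on the level of theory? The barrier in electronic energy above the reactant at its lowest located minimum at B3LYP-D3(BJ)/def2-SVP in the gas phase for the 2-methoxyphenyl member, 24.1 kcal/mol, is higher than that for the trifluoroacetyl member, 18.9 kcal/mol.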